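Two bonds have to be made in `Cl[C:6]#[N+:9][O-:4].COC[C:1]#[N:3]>>COC[c:1]1[o:4][n:9][c:6](Cl)[n:3]1`: C6-N3 and O4-C1. Three bonds stay between the same atoms and change in order: N9-O4, C6-N9 and N3-C1. The step drawn here, read from left to right, is a 1,3-dipolar cycloaddition of a nitrile oxide to a nitrile.

The nitrile oxide is `[O-:4][N+:9]#[C:6]Cl`. Its reacting atoms form the chain C6, N9, O4. C6 is joined to N9 by a triple bond, and N9 carries the formal positive charge. O4 is joined to N9 by a single bond and carries the formal negative charge. C6 holds one further substituent, a chlorine atom, which stays on C6 in the product as drawn. N9 and O4 bear no group of their own.

The nitrile is `COC[C:1]#[N:3]`, methoxyacetonitrile, in which C1 and N3 are joined by a triple bond. N3 is the terminal atom of this molecule and bears no group. C1 bears a methylene group, and the methylene carbon bears the methoxy oxygen, so an ether oxygen stands two bonds away from C1. The groups at the reacting atoms are therefore two in number: the chlorine directly on C6, and the methoxymethyl group on C1.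

The new connections join the two ends of the nitrile oxide chain to the two atoms of the cyano group: the carbon end C6 goes to the nitrogen N3, and the oxygen end O4 goes to the carbon C1. At the saddle point, C1, N3, C6, N9 and O4 form a ring of five atoms.

The product is `COC[c:1]1[n:3][c:6](Cl)[n:9][o:4]1`, an oxadiazole. Its five-membered ring runs O4, N9, C6, N3, C1 and back to O4, and so holds one oxygen, two nitrogens and two carbons. C6 lies between N9 and N3 and keeps the chlorine. C1 lies between N3 and O4 and keeps the methoxymethyl group. C6-N9 and N3-C1, triple bonds as drawn in the reactants, are ring bonds in the product, and N9-O4 is a ring bond as well. The product as drawn carries no formal charges.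

Counted from the complex of the two partners, the energies are electronic, at B3LYP-D3(BJ)/def2-SVP in the gas phase; how far a bond has come is measured by the share made of its change in Wiberg bond order from end to end of the path. 12.5 kcal/mol is the barrier, -56.6 kcal/mol the reaction energy. At the saddle point C6-N3 measures 2.07 Å (bond order 0.29) and O4-C1 measures 2.26 Å (bond order 0.20). The 66 steps of its class, computed alike, have a median of 21% for how far the two forming bonds have come at the saddle point, and eight of ten lie between 19% and 23%; here it is 20% on the mean: this step lies at the lower edge of that span, within a point of its end. Of these steps the half with a reaction energy of -52.6 kcal/mol or under has its saddle points at a median of 20%, the other half at 22%: in this class the bonds have come less far at the saddle points of the more downhill steps; this step is of the more downhill half. Three classes computed alike, in the order of their median reaction energies, each with that median and with the median of how far the bonds have come at its saddle points: this step's own class, 66 steps: -52.6 kcal/mol, 21%; 138 steps of the kind a six-electron ring closure of a dienylketene to a cyclohexa-2,4-dienone: -29.2 kcal/mol, 27%; 67 steps of the kind a sulfoxide syn elimination: +1.4 kcal/mol, 50%. Within 2 points of the median of this step's class: there lie eight of ten or more of its steps, and so much a next step of the class has to allow for; less far the more downhill that next step is. At the more reliable ωB97M-V/def2-TZVP the median reaction energy for the sulfoxide syn elimination would be about +10 kcal/mol in place of +1.4 kcal/mol.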